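`C[S@:5](=[O:9])[C:3]1(C2CC2)CC[CH2:8]1>>C[S:5][OH:9].C1CC1[C:3]1=[CH:8]CC1`

`C[S@@:5](=[O:9])[C:3]1(c2c(F)c(F)c(F)c(F)c2F)CC[CH2:8]1>>C[S:5][OH:9].Fc1c(F)c(F)c([C:3]2=[CH:8]CC2)c(F)c1F`

As drawn, from left to right, either reaction is a sulfoxide syn elimination.

One group separates the two structures: the cyclopropyl member carries a cyclopropyl group at the position where the pentafluorophenyl member carries a pentafluorophenyl group. The cyclopropyl group is a three-membered carbon ring attached through one of its ring carbons. The pentafluorophenyl group is a six-membered aromatic ring attached through one carbon, with fluorine on each of the other five.

Apart from the configuration at sulfur, which does not affect the barriers, everything else in the two reactants is drawn alike. Each is a sulfoxide built on a four-membered carbon ring. Its sulfur, S5, bears a methyl group and the oxygen O9 and is bonded to the ring carbon C3. C3 is a quaternary centre: it holds S5, the varied group and two ring neighbours. One of these neighbours is C8, a methylene carbon that carries H8.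

In both reactions the H8-O9 bond forms and the H8-C8 bond breaks. The C3-S5 bond breaks in the same step, C8-C3 rises to a double bond, and S5-O9 drops to a single bond. The varied group therefore sits directly on a reacting atom, C3, which loses its bond to S5. Its own atoms are in none of the bonds that form or break.

One product, the same for both members, is methanesulfenic acid, in which S5 carries the methyl group and O9, and O9 carries the former H8. The other is a cyclobutene whose doubly bonded carbons are C3 and C8, with the varied group still on C3.

The two barriers have the same kind of zero: the reactant at its lowest located minimum; two barriers that lie 1.0 kcal/mol or less apart count as too close to call; the energies at both levels rest on the geometries optimised at B3LYP-D3(BJ)/def2-SVP; all barriers here are electronic energies in the gas phase.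

The cyclopropyl member comes to a barrier of 38.2 kcal/mol at M06-2X/def2-TZVP, the pentafluorophenyl member to one of 36.4 kcal/mol: the two lie 1.8 kcal/mol apart, and the pentafluorophenyl member has the lower barrier.

At ωB97M-V/def2-TZVP one finds a barrier of 39.4 kcal/mol for the cyclopropyl member and of 38.0 kcal/mol for the pentafluorophenyl member, a gap of 1.4 kcal/mol with the pentafluorophenyl member as the lower.

The barriers move by +1.2 kcal/mol for the cyclopropyl member and by +1.6 kcal/mol for the pentafluorophenyl member between M06-2X/def2-TZVP and ωB97M-V/def2-TZVP; the pentafluorophenyl member's barrier less the cyclopropyl member's makes a gap of -1.8 kcal/mol before the change and of -1.4 kcal/mol after, a move of 0.4 kcal/mol.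

Over 71 counted pairs, made of 85 reactions of this class, by size, the median move is 1.5 kcal/mol for a barrier and 0.2 kcal/mol for a gap, and eight gaps of ten move by 0.4 kcal/mol or less; taken over the 45 pairs whose gap is called at M06-2X/def2-TZVP: the same order at ωB97M-V/def2-TZVP in 43, the other order in none, too close to call in 2; this pair is one of those counted.

Should a further pair of this class come up, the gap at ωB97M-V/def2-TZVP is usually found within 0.4 kcal/mol of the gap at M06-2X/def2-TZVP; a barrier by itself moves by 1.5 kcal/mol in the median, at least twice as far as a gap (0.2 kcal/mol); these numbers leave aside how near either level comes to the truth.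

With 0.4 kcal/mol, the move of this pair's gap lies within the allowance of 0.4 kcal/mol; the pentafluorophenyl member has the lower barrier at M06-2X/def2-TZVP and at ωB97M-V/def2-TZVP alike: the order holds.

How often such an estimate holds was counted on some computed cases of the class; for further cases it may hold less often.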